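Groups first, straight off the drawing: `C[C:5](=[CH:8][CH-:10][N+:4](c1cccc([N+](=O)[O-])c1)=[CH2:7])[CH3:1]>>C[C:5](/[CH:8]=[CH:10]\[N:4](c1cccc([N+](=O)[O-])c1)[CH3:7])=[CH2:1]`. C1 is a methyl carbon on C5, and C5 also carries a second, unlabelled methyl group and a double bond to C8. C7 is a methylene carbon double-bonded to N4, and N4 also bears a phenyl ring with a nitro group meta to the nitrogen. As drawn, from left to right, this step is a [1,6] shift of hydrogen from a methyl group, cis to the dipole on the far carbon of the vinyl group, to the methylene end of a vinyl azomethine ylide, giving an N-methyl-1-aminodiene.

The reactant `[CH2:7]=[N+:4]([CH-:10][CH:8]=[C:5](C)[CH3:1])c1cccc([N+](=O)[O-])c1` is neutral overall, with separated formal charges: plus on N4, minus on C10, and the nitro group's own pair. Its open chain runs C5, C8, C10, N4, C7, with one hydrogen each on C8 and C10. The product `[CH2:1]=[C:5](C)/[CH:8]=[CH:10]\[N:4]([CH3:7])c1cccc([N+](=O)[O-])c1` also has an open chain. Its N4 is a neutral amine nitrogen with three single bonds, to C10, to C7 and to the ring carbon. C7 is now a methyl carbon, and C1 is the methylene end of the diene C1, C5, C8, C10. The amine nitrogen stands on the far end of that diene, at C10, and the double bond between C8 and C10 is drawn cis, with C5 and N4 on the same side.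

The new bond on the product side is H1-C7, and H1-C1 is gone: H1 passes from C1 to C7. C1-C5 rises to a double bond and C5-C8 drops to a single bond. C8-C10 rises to a double bond and N4-C7 drops to a single bond. The formal charges on N4 and C10 are absent from the product.

The two levels differ in how the energy is computed, not in the structures: the geometries are those of B3LYP-D3(BJ)/def2-SVP; reaction energies are differences between the reactant and the product, each at its lowest located minimum; the comparison is of electronic energies in the gas phase. The reaction energy of this step is -26.6 kcal/mol at B3LYP-D3(BJ)/def2-SVP, -32.0 kcal/mol at ωB97M-V/def2-TZVP; that is a shift of -5.4 kcal/mol. In this class, with 127 steps counted, the median shift is -4.5 kcal/mol and eight of ten fall between -5.7 kcal/mol and -3.3 kcal/mol; this step is among those counted and lies inside that span. With a further step of this class in hand, the class's rule gives that step's reaction energy at ωB97M-V/def2-TZVP as the one at B3LYP-D3(BJ)/def2-SVP less 4.5 kcal/mol, usually to within 1.2 kcal/mol, as far as that span reaches from the median; such a margin covers the move from one level to the other and says nothing of the error left at the second. Applied to this step, the rule turns -26.6 kcal/mol into -31.1 kcal/mol (less 4.5 kcal/mol); the value computed at ωB97M-V/def2-TZVP is -32.0 kcal/mol, 0.9 kcal/mol away, inside the margin; the rule aside, 5.4 kcal/mol separates the value at B3LYP-D3(BJ)/def2-SVP from the value at ωB97M-V/def2-TZVP.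

How often such an estimate holds was counted on some computed cases of the class; for further cases it may hold less often.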